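Good morning, and keep your notes open, because today we follow one forecast and then one calculation. The forecaster thought at once that the step on the board would be a costly one. Here is that step: `COc1ccc(/[C:7]([CH:1]=[O:5])=[C:2](\C)[CH3:6])cc1>>COc1ccc(/[C:7](=[CH:1]/[OH:5])[C:2](C)=[CH2:6])cc1`. Let us read it together before we go on. On the left, C1 is an aldehyde carbon, double-bonded to O5 and joined to C7. C7 carries a benzene ring with a methoxy group, and it is double-bonded to C2. C2 carries two methyl groups; C6 is the carbon of one of them, and H6 is one of its hydrogens. What has moved on the right? The former H6 now sits on O5, so H6-C6 breaks and H6-O5 forms. The drawing also shifts its double bonds: C6-C2 and C7-C1 each rise to a double bond, while C2-C7 and C1-O5 each drop to a single bond.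

The step drawn here, read from left to right, is a [1,5] sigmatropic shift of hydrogen from a methyl group, cis to the carbonyl group, to the oxygen of an enone or enal, giving a dienol.

Now put yourself in the forecaster's chair, with nothing but these drawings in front of you. Where would the cost lie? The forecaster reasoned that the carbon-hydrogen bond would have to stretch a long way before the oxygen was placed to accept the hydrogen. The forecaster argued that the oxygen would help, since its new bond to hydrogen would be short and strong. What about the two ends of the step? It reasoned that the dienol would be less stable than the conjugated aldehyde, so that the step would run uphill. The forecaster concluded that the transition state should be late, because an uphill step should resemble its product. The carbon-hydrogen bond should then be well stretched at the saddle point, and the oxygen-hydrogen bond should still be longer than in a finished hydroxyl group. The forecaster guessed a figure for the barrier and a figure for each of the two distances.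

So let us turn to the calculation. What follows is free energy (harmonic, 1 atm) at ωB97X-D/def2-TZVP on geometries from B3LYP-D3(BJ)/def2-SVP in the gas phase, with each barrier counted from the minimum at the reactant end of the path, wherever nothing else is named. Begin with the two ends of the path, where the calculation finds a reaction energy of 9.3 kcal/mol at ωB97X-D/def2-TZVP//B3LYP-D3(BJ)/def2-SVP in the gas phase, in free energy (harmonic, 1 atm), between the minima at the two ends of the path. And how high is the climb between them? The computed answer is a barrier of 27.3 kcal/mol at ωB97X-D/def2-TZVP//B3LYP-D3(BJ)/def2-SVP in the gas phase, in free energy (harmonic, 1 atm), above the minimum at the reactant end of the path. The blind forecast of 37.0 kcal/mol for the barrier in free energy (harmonic, 1 atm) above the minimum at the reactant end of the path at ωB97X-D/def2-TZVP//B3LYP-D3(BJ)/def2-SVP in the gas phase proved 9.7 kcal/mol too high.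

Next, the hydrogen in flight. Begin with the carbon side, where the optimised structures have an H6-C6 distance of 1.10 Å at the reactant end of the path and an H6-C6 distance of 1.39 Å at the transition state. The forecast of 1.42 Å for H6-C6 proved 0.03 Å too long, which counts as a hit. Now look across to the oxygen side, which has an H6-O5 distance of 0.97 Å at the product end of the path, against an H6-O5 distance of 1.25 Å at the transition state. The forecast of 1.28 Å for H6-O5 proved 0.03 Å too long, which counts as a hit.

Distances are one view of the saddle point, and electron counts give you another. The bond orders are of Wiberg's kind, in the IAO basis and the charges are IAO charges, at B3LYP-D3(BJ)/def2-SVP. For the two bonds to hydrogen, the saddle point has a bond order of 0.43 for H6-C6 at the transition state and a bond order of 0.42 for H6-O5. Along the carbon chain you find a bond order of 1.38 for C6-C2 and a bond order of 1.37 for C7-C1, along with a bond order of 1.31 for C2-C7. The carbonyl end has a bond order of 1.44 for C1-O5.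

What about the charges on the atoms involved? The travelling atom appears as H6 with a charge of 0.16 e at the reactant end of the path and H6 with a charge of 0.27 e at the transition state. The atom it leaves appears as C6 with a charge of -0.39 e at the reactant end of the path and C6 with a charge of -0.46 e at the transition state. The atom it heads for appears as O5 with a charge of -0.40 e at the reactant end of the path and O5 with a charge of -0.42 e at the transition state.

So how far along is the saddle point? H6-C6 has covered 55% of the way to its product bond order, and H6-O5 has covered 51% of the way to its product bond order. The two forming and breaking bonds have made 53% of their change in bond order on average. At the transition state, H6-C6 and H6-O5 are about equally far along, with a synchronicity of 0.96 at the transition state. The path runs in one stage. The blind forecast that the transition state would be late does not hold: the saddle point is central.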